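Reactant end of the path, no bond touched yet: one molecule, `C[Si](C)(C)c1ccc(-[c:8]2[n:4][s:5][c:2](=O)[o:3]2)cc1`. The whole step as drawn is `C[Si](C)(C)c1ccc(-[c:8]2[n:4][s:5][c:2](=O)[o:3]2)cc1>>C[Si](C)(C)c1ccc([C:8]#[N+:4][S-:5])cc1.O=[C:2]=[O:3]`. As drawn, from left to right, this step is a loss of carbon dioxide from a 1,3,4-oxathiazol-2-one to a nitrile sulfide.

Now the atoms, going round the heterocycle of the reactant. It has five ring atoms: two carbons, one nitrogen, one sulfur and one oxygen. C8 is bonded to N4 on one side and to O3 on the other. N4 is bonded to S5, S5 to C2, and C2 to O3, which closes the ring back at C8. C2 also carries an oxygen outside the ring, doubly bonded and unlabelled in the reaction, and that double bond is drawn on both sides of the arrow.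

What sits on the reacting atoms: C8 bears a benzene ring, attached directly through a carbon-carbon bond. Para to that attachment the benzene ring carries a trimethylsilyl group, a silicon with three methyl groups, bonded straight to the ring. C2 has its two ring neighbours and its outer oxygen, and nothing else. N4, S5 and O3 carry no substituent at all.

Now the bond changes. C8-O3 breaks. S5-C2 breaks. These are the two ring bonds that tie the C2-O3 unit into the heterocycle, and the ring is gone once both are lost. No new bond forms between atoms that were apart in the reactant. C2-O3 rises to a double bond, and with the outer oxygen already on C2 this gives the second product, carbon dioxide, `O=C=O`, which leaves as a separate molecule. The remaining fragment keeps C8, N4 and S5 as a chain, `C[Si](C)(C)c1ccc([C:8]#[N+:4][S-:5])cc1`. There C8-N4 is drawn as a triple bond, N4 has a formal plus charge, and S5 is the terminal atom with a formal minus charge. The nitrogen-sulfur link stays intact, and the benzene ring and the trimethylsilyl group come through unchanged on C8. One molecule goes in, two come out.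

Energies are electronic, at B3LYP-D3(BJ)/def2-SVP in the gas phase, counted from the minimum at the reactant end of the path; how far a bond has come means the share made of its change in Wiberg bond order between the path's two ends. 33.5 kcal/mol up to the saddle point, +8.3 kcal/mol from end to end of the path. The saddle point has C8-O3 at 2.05 Å (bond order 0.27) and S5-C2 at 2.19 Å (bond order 0.52). On the mean the two breaking bonds have come 62% of their way at the saddle point; the 44 steps of its class computed alike show a median of 62%, eight of ten between 61% and 63%: this step lies at that median. Halved at the median of their reaction energies, +8.6 kcal/mol, these steps show a median of 62% at the saddle points of the less uphill half and of 62% in the other half: in this class the two halves do not part clearly; this step is of the less uphill half. The 87 classes computed alike, cut in three by their median reaction energies: in the most downhill third (-107.9 kcal/mol to -31.5 kcal/mol) the classes' saddle points lie at a median of 27%, in the middle third at 39%, in the third at the uphill end (-9.5 kcal/mol to +39.7 kcal/mol) at 51%; this step's class, at +8.6 kcal/mol, is of the last third; for related steps textbooks know this direction, the more downhill the earlier the saddle point, as the Hammond postulate. Of every 100 steps of this step's class 100 have the bond in C8-O3's place further along at the saddle point, 0 the one in S5-C2's place, and in 0 the two are level or no call can be made; in this step C8-O3 is the further along. With the geometries unchanged, a better level, ωB97M-V/def2-TZVP, gives this step a barrier of 41.2 kcal/mol. For steps of this kind ωB97M-V/def2-TZVP puts the reaction energy about 9 kcal/mol higher than B3LYP-D3(BJ)/def2-SVP does, which would make it about +17 kcal/mol for this step, though ωB97M-V may overshoot there. At ωB97M-V/def2-TZVP the median reaction energy for this step's class would be about +18 kcal/mol in place of +8.6 kcal/mol.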